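`N#Cc1cccc([N+:8]([CH-:6][CH:2]=[CH2:5])=[CH2:1])c1`

Reading the structures first. N8 carries a phenyl ring with a cyano group meta to the nitrogen, and two carbons of the chain stand on it as well. C1 is a methylene end, joined to N8 by a double bond, with two hydrogens and no other substituent. C6 bears one hydrogen and is joined to N8 by a single bond. The formal charges sit next to each other: plus on N8, minus on C6. C6 goes on to C2, and C2 is joined by a double bond to C5, the second methylene end. So the chain runs C1, N8, C6, C2, C5, with a methylene carbon at each tip.

The reaction as drawn: `N#Cc1cccc([N+:8]([CH-:6][CH:2]=[CH2:5])=[CH2:1])c1>>N#Cc1cccc([N:8]2[CH:6]=[CH:2][CH2:5][CH2:1]2)c1`

As drawn, from left to right, this step is a 1,5-electrocyclisation of a C-vinyl azomethine ylide.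

The product holds a five-membered ring. In it, N8 is bonded to C1, C6 and the phenyl ring, and the drawing has no formal charges left. The phenyl ring and its cyano group are drawn alike on both sides. One bond forms, C1-C5, joining the two methylene tips. Comparing the two drawings, N8-C1 drops to a single bond, C2-C5 drops to a single bond, and C6-C2 rises to a double bond.

Energies and bond orders have to come from the calculation. Unless something else is named, an energy here is an electronic energy at B3LYP-D3(BJ)/def2-SVP in the gas phase, and a barrier is counted from the minimum at the reactant end of the path. By bond order is meant the Wiberg bond order in the IAO basis.

The atoms to look at are C1 and C5, the two methylene tips. At 1% of the stretch of the path in which the bonds change the electronic energy at B3LYP-D3(BJ)/def2-SVP in the gas phase is 4.3 kcal/mol above the minimum at the reactant end of the path, with C1-C5 at 2.85 Å (bond order 0.22).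

The path has a single stage. Where does the transition state lie? The transition state comes at 35% of the stretch of the path in which the bonds change. How far has the bond change come there? Judged by how far the bond change has come at the transition state, 31% (under 40% early, over 60% late), the transition state is early; the per cent of the stretch says where it lies on the way, which is another measure. And how high is that saddle point? The climb comes out as a barrier in electronic energy above the minimum at the reactant end of the path at B3LYP-D3(BJ)/def2-SVP in the gas phase that comes to 8.4 kcal/mol. Beside it stands a barrier in electronic energy above the minimum at the reactant end of the path at ωB97M-V/def2-TZVP//B3LYP-D3(BJ)/def2-SVP in the gas phase that comes to 7.8 kcal/mol.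

Where on the stretch is the new bond half changed? C1-C5 is half changed at 49% of the stretch of the path in which the bonds change.

The bond to look at next is again C1-C5. At 51% of the stretch of the path in which the bonds change the electronic energy at B3LYP-D3(BJ)/def2-SVP in the gas phase is 5.8 kcal/mol above the minimum at the reactant end of the path, with C1-C5 at 2.32 Å (bond order 0.62). At 51% of that stretch the path is not yet at its end: the energy there lies 50.8 kcal/mol above the minimum at the product end of the path. The calculation gives a -45.0 kcal/mol reaction energy in electronic energy between the minima at the two ends of the path at B3LYP-D3(BJ)/def2-SVP in the gas phase.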